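Which bonds are broken and made in the step `C[C@@H:8]1[CH:7]=[C:4](c2cccc([N+](=O)[O-])c2)[CH2:2][N:1]=[N:9]1>>C/[CH:8]=[CH:7]/[C:4](c1cccc([N+](=O)[O-])c1)=[CH2:2].[N:1]#[N:9]`, and what stands on each side of it?

As drawn, from left to right, this step is a retro-Diels-Alder loss of dinitrogen from a 3,6-dihydropyridazine to a diene.

C8-N9 and C2-N1 have to be broken: with these two bonds gone, the ring is open and N1 and N9 leave as a separate molecule. No pair of atoms becomes newly bonded, and what has to be made is bond order between atoms already joined. C8-C7 is drawn single in the reactant and rises to a double bond. C4-C2 is drawn single and rises to a double bond. C7-C4 is the carbon-carbon double bond of the ring and drops to a single bond. N1-N9 is drawn double and rises to a triple bond.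

The reactant is one six-membered ring of four carbons and two adjacent nitrogens. C8 is its stereocentre and carries a methyl group and one hydrogen. C7 carries one hydrogen, C2 is a methylene carbon, and C4 carries a nitrophenyl ring, with the nitro group meta to the ring carbon bonded to C4. The product side holds two molecules. One is dinitrogen, `[N:1]#[N:9]`, made up of N1 and N9. The other is the open-chain diene `[CH2:2]=[C:4](/[CH:7]=[CH:8]/C)c1cccc([N+](=O)[O-])c1`, whose four-carbon backbone runs C8, C7, C4, C2, with C2 as its methylene end. C8 is an alkene carbon there, and its stereocentre is gone. In the diene, the methyl group and C4 stand trans across C8-C7.

The class is one in which one molecule becomes two; the level is B3LYP-D3(BJ)/def2-SVP in the gas phase, for geometries and harmonic frequencies too; a reaction energy here is the product side's energy less the reactant side's, taken between the separate, relaxed molecules of the two sides; free energies are for ideal gases at 298.15 K, each species at 1 atm. The correction of this step is -15.0 kcal/mol: its reaction energy is -30.7 kcal/mol in electronic energy and -45.7 kcal/mol in free energy. -12.7 kcal/mol is the entropy term by itself: splitting one molecule into two trades vibration for translation and rotation; the remaining -2.3 kcal/mol of the correction comes from zero-point energy and thermal enthalpy. Taking every class together, over 8,144 computed steps in which one molecule becomes two, none larger than 24 non-hydrogen atoms, -15.1 kcal/mol is the median correction, and from -17.1 kcal/mol to -13.3 kcal/mol lie four in five; for a step whose class is not counted, that gives: electronic reaction energy less 15.1 kcal/mol, margin 2.0 kcal/mol. The margin is too narrow for some kinds of splitting, though, which take off about 18 kcal/mol. Counting this class alone, 345 steps give a median correction of -14.8 kcal/mol, four in five between -15.4 kcal/mol and -14.1 kcal/mol; the step told here stands inside that range. To estimate the reaction energy in free energy of a further step of this class, take 14.8 kcal/mol off its electronic reaction energy and allow 0.7 kcal/mol, that range's farthest reach from its median; the two margins come from how far the corrections scatter; the error of the level itself is in neither. For this step the count of molecules alone leads to -45.8 kcal/mol, the calculation to -45.7 kcal/mol: a gap of 0.1 kcal/mol, inside the count's margin of 2.0 kcal/mol. The class's rule, worked likewise: -30.7 kcal/mol less 14.8 kcal/mol gives -45.5 kcal/mol, 0.2 kcal/mol from the computed -45.7 kcal/mol, inside the class's margin of 0.7 kcal/mol; here the coarser rule comes nearer. This step's electronic reaction energy is better taken from ωB97M-V/def2-TZVP, which on the same geometries gives -35.8 kcal/mol.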